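Which bonds change in `C=C/[CH:6]=[N+:3](/C)[CH2-:4].COCC[C:1]#[CH:5]>>C=C[C@@H:6]1[N:3](C)[CH2:4][C:1](CCOC)=[CH:5]1`, and what barrier does the calculation give for this step?

Two bonds have to be made, C6-C5 and C4-C1, and the drawing breaks none outright. The step drawn here, read from left to right, is a 1,3-dipolar cycloaddition of an azomethine ylide to an alkyne. The azomethine ylide `C=C/[CH:6]=[N+:3](\[CH2-:4])C` spans C6, N3 and C4. C6 is drawn doubly bonded to N3 and also carries one hydrogen and a vinyl group. N3 bears the positive charge and a methyl group, and C4 is a methylene end with the negative charge. The alkyne `[CH:5]#[C:1]CCOC` has its triple bond between C1 and C5: C5 is the terminal carbon with one hydrogen, and C1 carries a methoxyethyl chain.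

In the product `C=C[C@H:6]1[CH:5]=[C:1](CCOC)[CH2:4][N:3]1C`, C6-C5 and C4-C1 close a ring of five atoms: C6, N3, C4, C1 and C5. C6-N3 drops to a single bond, and C5-C1 drops to a double bond. N3 is now a neutral amine nitrogen, C6 is a saturated stereocentre, and C4 is a ring methylene.

Electronic energies in the gas phase, barriers from the separated molecules; both levels on geometries from B3LYP-D3(BJ)/def2-SVP. From B3LYP/def2-SVP to B3LYP-D3(BJ)/def2-SVP this step's barrier goes from 11.0 kcal/mol to 2.1 kcal/mol: by -8.9 kcal/mol. Among the 209 steps of its class computed alike the median move is -8.3 kcal/mol; between -10.0 kcal/mol and -6.9 kcal/mol lie eight of ten: this step lies inside that span. The barrier at B3LYP-D3(BJ)/def2-SVP of a next step computed alike is estimated by its barrier at B3LYP/def2-SVP with the class's median added, give or take 1.7 kcal/mol: in the class itself that held for eight of ten or more of the steps. Before anything is added, this step's two barriers stand 8.9 kcal/mol apart; the class's median added gives a sum of 2.7 kcal/mol, 0.6 kcal/mol away: within the allowance. This step belongs to the 209 steps counted.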